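`Cc1cccc[n:7]1.C[S+:2](C)[CH3:6]`

Look first at what sits around the atoms that matter. One partner is a six-membered ring with the nitrogen N7 in it and a methyl group on the ring carbon right next to N7. N7 carries nothing beyond its two ring bonds. The other partner has a sulfur, S2, bearing three methyl groups and a formal positive charge, and one of those methyls is C6. Drawn out, the step is `Cc1cccc[n:7]1.C[S+:2](C)[CH3:6]>>Cc1cccc[n+:7]1[CH3:6].C[S:2]C`. The step drawn here, read from left to right, is a bimolecular transfer of an alkyl group from an onium salt to an azine. The bond N7-C6 forms and C6-S2 breaks, so C6 passes from sulfur to nitrogen. The new cation is `Cc1cccc[n+]1C`, and the neutral molecule left behind is `CSC`.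

From these structures alone one would expect dimethyl sulfide to be a good group to lose. The forecaster reasoned that it would leave as a neutral molecule with no charge to carry. It reasoned that C6-S2 would therefore be weak and easily stretched. N7 should be a fairly strong nucleophile toward a methyl group. The ring methyl should push electron density toward N7 and raise its donor strength. The forecaster argued that this same group would also hinder the approach of C6, so the barrier should be pushed up somewhat. The forecaster reasoned that nitrogen would bind the methyl group more strongly than sulfur would, so the transfer should run downhill. It also expected the spread-out charge of the product ring and the attraction within the starting complex to trim that gain, but the step should still run downhill.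

Now for real energies. To fix the terms, barriers are counted from the complex of the two partners; unless something else is named they are given in electronic energy, in a conductor-like polarizable continuum model of acetonitrile, at ωB97M-V/def2-TZVP//B3LYP-D3(BJ)/ma-def2-SVP (with p functions on hydrogen); the geometries were optimised in that medium too. How high is the climb for this transfer? This step faces a barrier in electronic energy above the complex of the two partners at ωB97M-V/def2-TZVP//B3LYP-D3(BJ)/ma-def2-SVP (with p functions on hydrogen) in a conductor-like polarizable continuum model of acetonitrile that comes to 25.0 kcal/mol. The blind forecast of 22.0 kcal/mol for the barrier in electronic energy above the complex of the two partners at ωB97M-V/def2-TZVP//B3LYP-D3(BJ)/ma-def2-SVP (with p functions on hydrogen) in a conductor-like polarizable continuum model of acetonitrile lies 3.0 kcal/mol under the calculated value.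

That figure is only the first entry on a ladder of energies for one and the same saddle point. Zero-point energy is the vibrational energy a molecule keeps even at the bottom of its well, which the bare electronic energy leaves out. With that term included, the entry reads as a barrier in electronic energy with zero-point energy above the complex of the two partners at ωB97M-V/def2-TZVP//B3LYP-D3(BJ)/ma-def2-SVP (with p functions on hydrogen) in a conductor-like polarizable continuum model of acetonitrile that comes to 24.9 kcal/mol. For anyone working at the geometry's own level, going from electronic energy to electronic energy with zero-point energy at B3LYP-D3(BJ)/ma-def2-SVP (with p functions on hydrogen) in a conductor-like polarizable continuum model of acetonitrile moves the barrier, counted from the complex of the two partners, by 0.1 kcal/mol, which counts as about the same.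

Enthalpy is the next rung, with a barrier in enthalpy above the complex of the two partners at ωB97M-V/def2-TZVP//B3LYP-D3(BJ)/ma-def2-SVP (with p functions on hydrogen) in a conductor-like polarizable continuum model of acetonitrile that comes to 24.4 kcal/mol. On the geometry's own level, going from electronic energy to enthalpy at B3LYP-D3(BJ)/ma-def2-SVP (with p functions on hydrogen) in a conductor-like polarizable continuum model of acetonitrile moves the barrier, counted from the complex of the two partners, by 0.6 kcal/mol, which counts as about the same.

Free energy comes next, and with plain harmonic vibrations the calculation arrives at a barrier in free energy (harmonic, 1 atm) above the complex of the two partners at ωB97M-V/def2-TZVP//B3LYP-D3(BJ)/ma-def2-SVP (with p functions on hydrogen) in a conductor-like polarizable continuum model of acetonitrile that comes to 27.4 kcal/mol. Going from electronic energy to free energy (harmonic, 1 atm) at B3LYP-D3(BJ)/ma-def2-SVP (with p functions on hydrogen) in a conductor-like polarizable continuum model of acetonitrile raises the barrier, counted from the complex of the two partners, by 2.4 kcal/mol. Handling the low modes after Grimme gives a barrier in free energy (low modes after Grimme, 1 atm) above the complex of the two partners at ωB97M-V/def2-TZVP//B3LYP-D3(BJ)/ma-def2-SVP (with p functions on hydrogen) in a conductor-like polarizable continuum model of acetonitrile that comes to 25.9 kcal/mol. Going from electronic energy to free energy (low modes after Grimme, 1 atm) at B3LYP-D3(BJ)/ma-def2-SVP (with p functions on hydrogen) in a conductor-like polarizable continuum model of acetonitrile moves the barrier, counted from the complex of the two partners, by 0.9 kcal/mol, which counts as about the same.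

The last switch is the standard state. The harmonic treatment then stands at a barrier in free energy (harmonic, 1 M) above the complex of the two partners at ωB97M-V/def2-TZVP//B3LYP-D3(BJ)/ma-def2-SVP (with p functions on hydrogen) in a conductor-like polarizable continuum model of acetonitrile that comes to 27.4 kcal/mol. The treatment after Grimme stands at a barrier in free energy (low modes after Grimme, 1 M) above the complex of the two partners at ωB97M-V/def2-TZVP//B3LYP-D3(BJ)/ma-def2-SVP (with p functions on hydrogen) in a conductor-like polarizable continuum model of acetonitrile that comes to 25.9 kcal/mol.

Which figures do other levels give on these same geometries? With the saddle point and the minima on both sides kept as optimised at B3LYP-D3(BJ)/ma-def2-SVP (with p functions on hydrogen), the barrier in electronic energy above the complex of the two partners in a conductor-like polarizable continuum model of acetonitrile comes to 18.3 kcal/mol at B3LYP-D3(BJ)/ma-def2-SVP (with p functions on hydrogen), 24.0 kcal/mol at M06-2X/def2-TZVP, 22.8 kcal/mol at PBE0-D3(BJ)/def2-TZVP and 25.0 kcal/mol at ωB97M-V/def2-TZVP.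

Where does the step lead? The step ends on a -9.9 kcal/mol reaction energy in electronic energy between the minima at the two ends of the path at ωB97M-V/def2-TZVP//B3LYP-D3(BJ)/ma-def2-SVP (with p functions on hydrogen) in a conductor-like polarizable continuum model of acetonitrile. The geometry's own level arrives at a -15.1 kcal/mol reaction energy in electronic energy between the minima at the two ends of the path at B3LYP-D3(BJ)/ma-def2-SVP (with p functions on hydrogen) in a conductor-like polarizable continuum model of acetonitrile. The blind forecast of -12.0 kcal/mol for the reaction energy in electronic energy between the minima at the two ends of the path at ωB97M-V/def2-TZVP//B3LYP-D3(BJ)/ma-def2-SVP (with p functions on hydrogen) in a conductor-like polarizable continuum model of acetonitrile lies 2.1 kcal/mol under the calculated value.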